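Question: in the step `CCc1cccc[c:5]1[N+:2]#[C-:1]>>CCc1cccc[c:5]1[C:1]#[N:2]`, which bonds change at the labelled atoms, and how high is the barrier?

The reactant `[C-:1]#[N+:2][c:5]1ccccc1CC` is a benzene ring with two substituents on neighbouring ring carbons. C5 carries the isocyano group, and the ring carbon next to C5 carries the ethyl group, attached through its methylene end. The other ring neighbour of C5 carries a hydrogen. Within the isocyano group, N2 is bonded to C5 and joined by a triple bond to C1, the terminal carbon, which has no other bonded partner. As drawn, N2 bears a formal positive charge and C1 a formal negative charge.

The product `CCc1cccc[c:5]1[C:1]#[N:2]` keeps the ring and the ethyl group in their positions. What differs is the attachment of the two-atom group: C1 is now the atom bonded to C5, and N2 is the terminal atom. The triple bond between carbon and nitrogen stands in both structures, and the formal charges are absent from the product, which carries a cyano group on the ring. The chain running outward from the ring reads ring carbon, nitrogen, carbon on the left of the arrow and ring carbon, carbon, nitrogen on the right. No atom enters or leaves, so the product is an isomer of the reactant.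

Reading the two structures side by side, C5-C1 forms and C5-N2 breaks in the same step. Both changes sit at C5, the one ring carbon whose substituent differs between the two drawings. The ethyl group neighbours that carbon on both sides of the arrow, and none of its bonds changes. What remains to find is the height of the path linking these two structures.

No structure was relaxed in a solvent: each number there rests on single points at the gas-phase geometries and is set against the gas phase; energies are electronic, at B3LYP-D3(BJ)/def2-SVP, the barrier counted from the minimum at the reactant end of the path; 0.5 kcal/mol or less counts as about the same.

For the exchange of the ring carbon's partner, the calculation finds a barrier of 42.0 kcal/mol in the gas phase.

In acetonitrile the conductor-like model raises the barrier by 0.4 kcal/mol and SMD lowers it by 0.1 kcal/mol: both count as about the same as in the gas phase.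

In toluene the conductor-like model raises the barrier by 0.2 kcal/mol and SMD raises it by 0.1 kcal/mol: both count as about the same as in the gas phase.

Acetonitrile and toluene leave the barrier about where the other does, 0.2 kcal/mol apart, both in the conductor-like model.

By charge is meant the IAO charge.

The labelled atoms are C5, the ring carbon carrying the group, and N2 and C1, the nitrogen and the terminal carbon of the isocyano group; at them C5-N2 breaks and C5-C1 forms.

Signs aside, the labelled atoms bear about as much charge at the transition state as at the reactant end of the path.

Take 100 steps computed alike whose labelled atoms bear about as much charge, signs aside, at the transition state: acetonitrile in the conductor-like model lowers the barrier in 48 of them, leaves it about the same in 35 and raises it in 17; this step is among the 35 with about the same barrier; in SMD acetonitrile leaves this step's barrier about the same.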